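`C[C:3](C/[C:2](C)=[C:7](\C)O)=[O:5]`

To see which bonds among C3, C2, C7 and O5 have to be made and broken, read the reaction as drawn: `C[C:3](C/[C:2](C)=[C:7](\C)O)=[O:5]>>C[C:3]12C[C:2]1(C)[C:7](C)(O)[O:5]2`. A class here gathers steps in which the same bonds change; in this step a carbon-carbon bond forms, a carbon-oxygen bond forms, a carbon-carbon double bond becomes a single bond and a carbon-oxygen double bond becomes a single bond; its fellow members are steps that start from one molecule, from a public data set, recomputed here. The class takes in which changing bonds share an atom and leaves out all else in a structure; in size the members go up to 9 non-hydrogen atoms.

What is the reactant? It is one open-chain molecule with two functions: a ketone, with its carbonyl between C3 and O5, and an enol, with its double bond between C2 and C7. What sits on these atoms? C3 bears a methyl group and a methylene group, and that methylene group links it to C2. C2 bears a methyl group of its own. C7 bears a methyl group and the hydroxyl group of the enol. O5 is bonded to C3 alone.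

Now, what has to happen? You make two bonds: C3-C2 forms and C7-O5 forms. You also give up two double bonds: C7-C2 drops to a single bond and C3-O5 drops to a single bond. At the saddle point, C3, C2, C7 and O5 form a ring of four atoms.

And what is new in the product, `C[C:7]1(O)[O:5][C:3]2(C)C[C:2]12C`? Two rings share the new bond between C3 and C2. One has three members: C3, the methylene carbon and C2. The other has four: C3, C2, C7 and O5. O5 now bridges C3 and C7, and C7 bears the hydroxyl group and O5 on one carbon.

On geometries from B3LYP-D3(BJ)/def2-SVP throughout: electronic energies in the gas phase, with barriers from the minimum at the reactant end of the path. Between M06-2X/def2-TZVP and ωB97M-V/def2-TZVP this step's barrier moves by -1.9 kcal/mol: from 61.5 kcal/mol to 59.6 kcal/mol. In its class, 118 steps computed alike, the same change comes to -1.8 kcal/mol in the median and to between -2.7 kcal/mol and -0.7 kcal/mol in eight of ten: this step lies inside that span. For a next step of this class computed alike, add the class's median to its barrier at M06-2X/def2-TZVP and allow 1.1 kcal/mol either way for the barrier at ωB97M-V/def2-TZVP: eight of ten or more of the counted steps lay inside. On this step itself the barrier at M06-2X/def2-TZVP lies 1.9 kcal/mol from the one at ωB97M-V/def2-TZVP; the median added brings it to 59.7 kcal/mol, 0.1 kcal/mol away: within the allowance. This step is itself among the 118 steps counted.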